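Every bond stays in place across this step, and a single drawing serves for both ends: `c1(COC[C@@H]2C[C@@H:1]2[CH:2]2[CH2:3][CH2:9][N:8]([CH2:7][CH2:6]2)[C:5]([O:4]C2(CC2)C)=O)ccc(-n2cnnn2)cc1F`. The carbamate, the cyclopropane with its drawn stereocentres and the fluorinated aryl tetrazole keep all their connections from start to finish. The source of both energies and geometries is a neural network potential, OrbMol v2. The piperidine ring runs from N8 through C7, C6, C2, C3 and C9 and back to N8, and this ring is the part that folds. The step is a piperidine ring moving out of its chair.

Groups hang on the ring at opposite corners. C3 and C6 flank C2, and C7 and C9 flank N8. At C2 sits C1, a cyclopropane carbon, and the neighbouring cyclopropane carbon carries the side chain: a methylene, an ether oxygen, a benzylic methylene, then a benzene ring. That benzene ring has fluorine beside the benzylic attachment and a tetrazole, bonded through a ring nitrogen, opposite it. At N8 sits C5, the carbamate carbon, which bears a carbonyl oxygen and O4, and O4 leads on to a methylcyclopropyl group.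

The drawing leaves several questions open. Which way does C1 point from the ring at the start? What shapes lie at the ends of the step? How deep is the pucker at each point? Does N8 keep its geometry as the ring folds, and how does the carbamate sit about C5-N8 at the top of the path?

Here is the shape, point by point. In the chair, C1 on C2 is axial. Whether this chair is the lower of the two was not computed. The two minima are a chair and a twist-boat. The total pucker of the ring is 0.54 Å in the chair, 0.60 Å at the saddle and 0.75 Å in the twist-boat. The total of the bond angles around N8 is about 360° in the chair, 360° in the transition state and about 360° in the twist-boat. The twist about C5-N8 (zero when flat) measures about 0° in the transition structure.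

Now for the energies. Counting starts at the starting minimum, with gas-phase electronic energy. On its way out, the ring crosses a 5.9 kcal/mol barrier. The path started from a single starting conformer. The step ends 3.1 kcal/mol above its start. The potential approximates ωB97M-V/def2-TZVPD. The twist-boat holds the ring behind a return barrier of 2.8 kcal/mol. This is the first leg of a ring inversion; the way on to the other chair was not computed.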